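`C/[N:9]=[C:8](\N)[C@@H:1](N)[C:7]#N`

The ring of atoms in which the bonds change has four members at the saddle point, C1, C7, C8 and N9, and the reaction as drawn is `C/[N:9]=[C:8](\N)[C@@H:1](N)[C:7]#N>>C[N:9]1[C@@:8](N)([C:7]#N)[C@@H:1]1N`. A class here gathers steps in which the same bonds change; in this step a carbon-carbon bond forms, a carbon-nitrogen bond forms, a carbon-carbon bond breaks and a carbon-nitrogen double bond becomes a single bond; its fellow members are steps that start from one molecule, from a public data set, recomputed here. The sorting looks at the changing bonds and at which of them share an atom, at nothing beyond in the molecule; the members hold up to 10 non-hydrogen atoms.

The starting molecule is a small open-chain amidine with a nitrile at its far end. Read along the chain, it runs from the methyl group on N9 through C8 and C1 to C7. C8 carries a double bond to N9, a single bond to C1 and an amino group, and it has no hydrogen. C1 is a stereocentre that bears a hydrogen, another amino group and the cyano group, whose carbon is C7. One molecule goes in and one comes out, with the same atoms on each side. C1-C7 breaks. C8-C7 forms, and the cyano group now stands on C8. C1-N9 forms, and C8-N9 drops to a single bond. New in the product is an aziridine, a ring of three atoms made of N9, C1 and C8. In that ring C1 bears its amino group and hydrogen, while C8 bears an amino group and the cyano group and is a new stereocentre.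

B3LYP-D3(BJ)/def2-SVP, gas phase, for energies, geometries and harmonic frequencies alike; in this class one molecule passes through the saddle point, and both barriers count from the minimum at the reactant end of the path. At absolute zero the vibrations still hold energy, the zero-point energy; its change up to the saddle point corrects the electronic barrier. -2.3 kcal/mol: that is the correction of this step, whose barrier is 65.3 kcal/mol in electronic energy and 63.0 kcal/mol with zero-point energy. 99 of this class's steps give a median correction of -2.4 kcal/mol; their middle four fifths span -3.3 kcal/mol to -1.5 kcal/mol; the step told here lies inside that range. To estimate a further step of this class, take 2.4 kcal/mol off its electronic barrier and expect to be within 0.9 kcal/mol, as for at least four in five counted steps. Checked on this step itself: 62.9 kcal/mol from the rule, 63.0 kcal/mol from the calculation, a distance of 0.1 kcal/mol, inside the margin.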